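Here is the step as drawn: `C[C:3](C)=[CH:5][C:9](C(F)(F)F)=[O:8].CCS[CH:1]=[CH2:2]>>CCS[C@@H:1]1[O:8][C:9](C(F)(F)F)=[CH:5][C:3](C)(C)[CH2:2]1`. Two bonds have to be made, C3-C2 and O8-C1. C3-C5 drops to a single bond. C9-O8 drops to a single bond. C2-C1 drops to a single bond. C5-C9 rises to a double bond. C3 is joined to C2 and O8 to C1, so a six-membered ring closes in the product. C1 keeps its ethylthio group, C9 keeps its trifluoromethyl group and C3 keeps its two methyl groups.

The step drawn here, read from left to right, is a hetero-Diels-Alder reaction of a heterodiene with an alkene.

I work from one set of structures. The saddle point and the minima on both sides were optimised at B3LYP-D3(BJ)/def2-SVP, and every other level I use is a single point on those structures. At the saddle point the reacting atoms form a ring of six atoms. The shape there is endo, with ethylthio as the reference group.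

Three questions are open. How high is the barrier? What is the reaction energy? How far do these two numbers differ from level to level?

Unless something else is named, barriers are counted from the separated molecules and given in electronic energy, in the gas phase, at B3LYP-D3(BJ)/def2-SVP. The calculation gives a barrier that comes to 8.3 kcal/mol above the separated molecules, in electronic energy at B3LYP-D3(BJ)/def2-SVP in the gas phase. Beside it I write a reaction energy that comes to -30.6 kcal/mol between the separate, relaxed molecules of the two sides, in electronic energy at B3LYP-D3(BJ)/def2-SVP in the gas phase.

Now I take the dispersion term away and keep the basis set. What of B3LYP/def2-SVP? At B3LYP-D3(BJ)/def2-SVP, in electronic energy, the D3(BJ) dispersion term lowers the barrier, counted from the separated molecules, by 11.2 kcal/mol. That leaves me with a barrier that comes to 19.5 kcal/mol above the separated molecules, in electronic energy at B3LYP/def2-SVP//B3LYP-D3(BJ)/def2-SVP in the gas phase. Next to it stands a reaction energy that comes to -20.5 kcal/mol between the separate, relaxed molecules of the two sides, in electronic energy at B3LYP/def2-SVP//B3LYP-D3(BJ)/def2-SVP in the gas phase.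

I stay with that form and change the basis set. What of B3LYP/6-31G(d)? Here I note a barrier that comes to 20.4 kcal/mol above the separated molecules, in electronic energy at B3LYP/6-31G(d)//B3LYP-D3(BJ)/def2-SVP in the gas phase. Its companion is a reaction energy that comes to -19.9 kcal/mol between the separate, relaxed molecules of the two sides, in electronic energy at B3LYP/6-31G(d)//B3LYP-D3(BJ)/def2-SVP in the gas phase. I also record the shift: in electronic energy in the gas phase, the change from B3LYP-D3(BJ)/def2-SVP to B3LYP/6-31G(d)//B3LYP-D3(BJ)/def2-SVP raises the barrier, counted from the separated molecules, by 12.1 kcal/mol.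

The dispersion term comes back, and the basis set changes again. What of B3LYP-D3(BJ)/def2-TZVP? On those same geometries I get a barrier that comes to 13.1 kcal/mol above the separated molecules, in electronic energy at B3LYP-D3(BJ)/def2-TZVP//B3LYP-D3(BJ)/def2-SVP in the gas phase. It pairs with a reaction energy that comes to -22.1 kcal/mol between the separate, relaxed molecules of the two sides, in electronic energy at B3LYP-D3(BJ)/def2-TZVP//B3LYP-D3(BJ)/def2-SVP in the gas phase. In electronic energy in the gas phase, the change from B3LYP-D3(BJ)/def2-SVP to B3LYP-D3(BJ)/def2-TZVP//B3LYP-D3(BJ)/def2-SVP raises the barrier, counted from the separated molecules, by 4.8 kcal/mol.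

Now a different name on the functional line. What of PBE0-D3(BJ)/def2-SVP? I write down a barrier that comes to 6.5 kcal/mol above the separated molecules, in electronic energy at PBE0-D3(BJ)/def2-SVP//B3LYP-D3(BJ)/def2-SVP in the gas phase. Then comes a reaction energy that comes to -38.9 kcal/mol between the separate, relaxed molecules of the two sides, in electronic energy at PBE0-D3(BJ)/def2-SVP//B3LYP-D3(BJ)/def2-SVP in the gas phase. In electronic energy in the gas phase, the change from B3LYP-D3(BJ)/def2-SVP to PBE0-D3(BJ)/def2-SVP//B3LYP-D3(BJ)/def2-SVP lowers the barrier, counted from the separated molecules, by 1.8 kcal/mol.

One level remains, and it differs from the geometry's own in functional and in basis set. What of ωB97M-V/def2-TZVP? The computed result is a barrier that comes to 15.4 kcal/mol above the separated molecules, in electronic energy at ωB97M-V/def2-TZVP//B3LYP-D3(BJ)/def2-SVP in the gas phase. With it I enter a reaction energy that comes to -30.3 kcal/mol between the separate, relaxed molecules of the two sides, in electronic energy at ωB97M-V/def2-TZVP//B3LYP-D3(BJ)/def2-SVP in the gas phase. In electronic energy in the gas phase, the change from B3LYP-D3(BJ)/def2-SVP to ωB97M-V/def2-TZVP//B3LYP-D3(BJ)/def2-SVP raises the barrier, counted from the separated molecules, by 7.1 kcal/mol.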